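In `CC(C)O[C:10](=[O:4])[CH:1]=[C:2]=[O:9].c1csc([CH:8]=[O:3])c1>>CC(C)O[C:10]1=[CH:1][C:2](=[O:9])[O:3][C@@H:8](c2cccs2)[O:4]1`, the groups on and next to the reacting atoms stand as follows: an isopropoxy group sits on C10, a single hydrogen on C1, and a thiophene ring, joined through its carbon next to sulfur, on C8, which also bears a hydrogen. The step drawn here, read from left to right, is a [4+2] cycloaddition of an alpha-oxoketene with a carbonyl compound to a 1,3-dioxin-4-one. The left-hand molecule, `CC(C)O[C:10](=[O:4])[CH:1]=[C:2]=[O:9]`, is a ketene: C2 is doubly bonded to both C1 and O9, and C1 is joined by a single bond to C10, the carbon of an ester group whose carbonyl oxygen is O4. The chain of O4, C10, C1 and C2 is the four-atom component of the drawing. The other molecule, `[O:3]=[CH:8]c1cccs1`, is an aldehyde of thiophene, and its carbonyl group, C8 and O3, is the two-atom component. Two bonds form in this step: the ester oxygen O4 attaches to the aldehyde carbon in the new bond O4-C8, and the ketene carbon C2 takes up the aldehyde oxygen in the new bond C2-O3. As drawn, O4-C10 drops to a single bond, C8-O3 drops to a single bond and C1-C2 drops to a single bond, while C10-C1 rises to a double bond. The product, `CC(C)O[C:10]1=[CH:1][C:2](=[O:9])[O:3][C@@H:8](c2cccs2)[O:4]1`, has a new six-membered ring of C10, C1, C2, O3, C8 and O4. In it, C8 bears both O3 and O4 beside its hydrogen and the thiophene ring, and it is drawn with one configuration. Electronic energies in the gas phase, barriers from the separated molecules; both levels on geometries from B3LYP-D3(BJ)/def2-SVP. This step's barrier is 10.5 kcal/mol at B3LYP/def2-SVP and 2.3 kcal/mol at B3LYP-D3(BJ)/def2-SVP: it moves by -8.2 kcal/mol. Of its class 44 steps are computed alike: for them that move has a median of -6.6 kcal/mol, and eight of ten lie between -7.9 kcal/mol and -5.4 kcal/mol: this step lies under the lower end of that span. Add the class's median to a barrier at B3LYP/def2-SVP: in eight of ten or more of these steps the sum lay within 1.3 kcal/mol of the barrier at B3LYP-D3(BJ)/def2-SVP; on a next step of the class allow for as much. For this step the sum is 3.9 kcal/mol and the barrier at B3LYP-D3(BJ)/def2-SVP 2.3 kcal/mol: 1.6 kcal/mol apart, outside the allowance; without the median added the miss is 8.2 kcal/mol; this step is itself among the 44 steps counted.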